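`[H]/N=C1/[C-:7](C)[C@@:4](N)(O)[N+:5]1=C`

C4-N5 and C4-C7 are the bonds to watch in `[H]/N=C1/[C-:7](C)[C@@:4](N)(O)[N+:5]1=C>>[H]/N=C(/[C:7](C)=[C:4](\N)O)[N:5]=C`. The class of this step gathers steps that start from one molecule, drawn from a public data set and recomputed alike, in each of which, as here, a carbon-nitrogen bond breaks and a carbon-carbon single bond becomes a double bond. The class takes in which changing bonds share an atom and leaves out all else in a structure; in size the members go up to 10 non-hydrogen atoms. The reactant is a single molecule built on a four-membered ring of N5, C4, C7 and a fourth carbon. That fourth carbon lies between C7 and N5 and carries an imine group outside the ring, with a hydrogen on the imine nitrogen. C7 is drawn as a carbanion: it holds the formal negative charge and bears a methyl group. N5 holds the formal positive charge and is joined by a double bond to a methylene end outside the ring. C4 is a stereocentre and bears an amino group and a hydroxyl group, beside its ring bonds to N5 and C7. Both changing bonds share C4. C4-N5 breaks, and the four-membered ring opens. C4-C7 rises to a double bond. The product is a neutral open chain with the new carbon-carbon double bond at its centre: C4 now bears the amino and hydroxyl groups on that double bond, and N5, with its formal charge gone, links the imine carbon to the methylene end. The geometries come from B3LYP-D3(BJ)/def2-SVP; the barriers, electronic energies in the gas phase, count from the minimum at the reactant end of the path. At B3LYP/def2-SVP this step's barrier is 7.7 kcal/mol, at B3LYP-D3(BJ)/def2-SVP 7.8 kcal/mol: a move by +0.1 kcal/mol. For that change the class's median is +0.2 kcal/mol over 87 steps computed alike; eight of ten lie between -0.1 kcal/mol and +0.5 kcal/mol; this step lies inside that span. In the median the class hardly moves, by +0.2 kcal/mol: what matters is the allowance; for a next step computed alike expect the barrier at B3LYP-D3(BJ)/def2-SVP within 0.3 kcal/mol of its barrier at B3LYP/def2-SVP plus the class's median: in the class itself that held for eight of ten or more of the steps. With nothing added this step's barriers at B3LYP/def2-SVP and at B3LYP-D3(BJ)/def2-SVP lie 0.1 kcal/mol apart; adding the median gives 7.9 kcal/mol and leaves 0.1 kcal/mol: within the allowance. This step belongs to the 87 steps counted.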